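`Fc1c(F)c(F)c([N:2]=[N+:9]=[N-:6])c(F)c1F.CO/[CH:7]=[CH:4]/C=O`

Question: what barrier and what reaction energy does each level of theory give for this step, and what is the shift against the level at which the structures were optimised?

The bonds change in a ring of five reacting atoms at the saddle point, namely N2, N9, N6, C7 and C4, in the reaction `Fc1c(F)c(F)c([N:2]=[N+:9]=[N-:6])c(F)c1F.CO/[CH:7]=[CH:4]/C=O>>CO[C@H:7]1[N:6]=[N:9][N:2](c2c(F)c(F)c(F)c(F)c2F)[C@@H:4]1C=O`. Read from the structures, N2, N9 and N6 form the azide chain, with N2 attached to the pentafluorophenyl ring, a formal positive charge on N9 and a formal negative charge on N6. C7 carries the methoxy group, C4 carries the aldehyde group, and C4-C7 is drawn as a double bond. Two bonds form, N2-C4 and N6-C7. C4-C7 drops to a single bond, and so does N2-N9. The step drawn here, read from left to right, is a 1,3-dipolar cycloaddition of an azide to an alkene. The saddle point is s-cis: the non-reacting carbonyl group on C4 has its oxygen on the same side of its bond to C4 as the double bond C4-C7.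

The saddle point and the minima on both sides were optimised at B3LYP-D3(BJ)/def2-SVP in gas phase, and every other level named here is a single point on those structures. Unless the sentence names something else, read every energy as electronic energy at B3LYP-D3(BJ)/def2-SVP in the gas phase and every barrier as measured from the separated molecules. How high is the barrier at the level of the optimisation, and what reaction energy belongs with it? The calculation finds an 18.2 kcal/mol barrier above the separated molecules, in electronic energy at B3LYP-D3(BJ)/def2-SVP in the gas phase. The step comes with a reaction energy that comes to -16.4 kcal/mol between the separate, relaxed molecules of the two sides, in electronic energy at B3LYP-D3(BJ)/def2-SVP in the gas phase.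

What happens when the basis set alone is exchanged? The single point at B3LYP-D3(BJ)/def2-TZVP yields a 22.9 kcal/mol barrier above the separated molecules, in electronic energy at B3LYP-D3(BJ)/def2-TZVP//B3LYP-D3(BJ)/def2-SVP in the gas phase. For the two sides it yields a reaction energy that comes to -9.7 kcal/mol between the separate, relaxed molecules of the two sides, in electronic energy at B3LYP-D3(BJ)/def2-TZVP//B3LYP-D3(BJ)/def2-SVP in the gas phase. Against the starting level, in electronic energy in the gas phase, the change from B3LYP-D3(BJ)/def2-SVP to B3LYP-D3(BJ)/def2-TZVP//B3LYP-D3(BJ)/def2-SVP raises the barrier, counted from the separated molecules, by 4.7 kcal/mol.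

Now for another functional, taken with two basis sets. The step has a 23.9 kcal/mol barrier above the separated molecules, in electronic energy at ωB97X-D/6-311+G(d,p)//B3LYP-D3(BJ)/def2-SVP in the gas phase, together with a reaction energy that comes to -20.8 kcal/mol between the separate, relaxed molecules of the two sides, in electronic energy at ωB97X-D/6-311+G(d,p)//B3LYP-D3(BJ)/def2-SVP in the gas phase. As a shift, in electronic energy in the gas phase, the change from B3LYP-D3(BJ)/def2-SVP to ωB97X-D/6-311+G(d,p)//B3LYP-D3(BJ)/def2-SVP raises the barrier, counted from the separated molecules, by 5.7 kcal/mol. With the second basis set, the calculation arrives at a 27.3 kcal/mol barrier above the separated molecules, in electronic energy at ωB97X-D/def2-TZVP//B3LYP-D3(BJ)/def2-SVP in the gas phase. The two sides stand at a reaction energy that comes to -16.8 kcal/mol between the separate, relaxed molecules of the two sides, in electronic energy at ωB97X-D/def2-TZVP//B3LYP-D3(BJ)/def2-SVP in the gas phase. For this pair of levels, in electronic energy in the gas phase, the change from B3LYP-D3(BJ)/def2-SVP to ωB97X-D/def2-TZVP//B3LYP-D3(BJ)/def2-SVP raises the barrier, counted from the separated molecules, by 9.1 kcal/mol.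

What do the two remaining levels give? The first of them assigns the step a 24.4 kcal/mol barrier above the separated molecules, in electronic energy at ωB97M-V/def2-TZVP//B3LYP-D3(BJ)/def2-SVP in the gas phase. Its value for the two sides is a reaction energy that comes to -21.6 kcal/mol between the separate, relaxed molecules of the two sides, in electronic energy at ωB97M-V/def2-TZVP//B3LYP-D3(BJ)/def2-SVP in the gas phase. The shift reads as follows in full: in electronic energy in the gas phase, the change from B3LYP-D3(BJ)/def2-SVP to ωB97M-V/def2-TZVP//B3LYP-D3(BJ)/def2-SVP raises the barrier, counted from the separated molecules, by 6.2 kcal/mol. The last single point gives a 21.6 kcal/mol barrier above the separated molecules, in electronic energy at M06-2X/6-31G(d)//B3LYP-D3(BJ)/def2-SVP in the gas phase. Beside it stands a reaction energy that comes to -23.7 kcal/mol between the separate, relaxed molecules of the two sides, in electronic energy at M06-2X/6-31G(d)//B3LYP-D3(BJ)/def2-SVP in the gas phase. Finally, in electronic energy in the gas phase, the change from B3LYP-D3(BJ)/def2-SVP to M06-2X/6-31G(d)//B3LYP-D3(BJ)/def2-SVP raises the barrier, counted from the separated molecules, by 3.4 kcal/mol.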